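Student: What happens, bond by bond, when these two molecules meet?

Tutor: Begin with the drawing, `Clc1ccc([N:3]=[N+:5]=[N-:1])cc1.C1C[CH:6]=[CH:2]O1>>Clc1ccc([N:3]2[N:5]=[N:1][C@H:6]3CCO[C@@H:2]23)cc1`. Partner A is `[N-:1]=[N+:5]=[N:3]c1ccc(Cl)cc1`, which bears N1, N3 and N5, and partner B is `[CH:6]1=[CH:2]OCC1`, which bears C2 and C6. On partner A, N3 carries the chlorophenyl ring, and N1 is the end atom of the chain, bonded to N5 alone. On partner B, C2 carries the ring oxygen and C6 carries a ring methylene group.

The step drawn here, read from left to right, is a 1,3-dipolar cycloaddition of an azide to an alkene.

Now hold the two sides against each other. Two bonds form, N3-C2 and N1-C6. C2-C6 drops to a single bond, and N3-N5 drops to a single bond. The new ring holds N3, N5, N1, C6 and C2. That leaves several open questions. Which partner gives electrons to the other? Do the two new bonds form in a single stage, or does an intermediate lie between them? Which of them comes first?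

Take the electrons to begin with. The orbitals of the separate partners offer two pairings, and the gap from the HOMO of partner B to the LUMO of partner A at B3LYP-D3(BJ)/def2-SVP, 4.4 eV, is smaller than the gap from the HOMO of partner A to the LUMO of partner B at B3LYP-D3(BJ)/def2-SVP, 7.2 eV. A word on the scale for what comes next: the charges are IAO charges and the bond orders are of Wiberg's kind, in the IAO basis, at B3LYP-D3(BJ)/def2-SVP. Following the charge itself, partner A has taken up 0.21 e of charge at the transition state, and partner B has given up 0.21 e of charge at the transition state.

Then the transition state. The optimised structure has 2.35 Å for N3-C2 and 2.07 Å for N1-C6 at the transition state. The product end of the path has N3-C2 at 1.46 Å at the product end of the path and N1-C6 at 1.48 Å. How far has each new bond come? N1-C6 has made 39% of its change in bond order at the transition state, and N3-C2 has made 22% of its change in bond order. Of the multiple bonds in the drawing, the same structure shows a C2-C6 bond order of 1.45 and an N3-N5 bond order of 1.39.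

What about the sequence? Along the path N1-C6 changes before N3-C2, and the path has a single stage. Where does the transition state lie between the two ends? The two forming bonds have made 31% of their change in bond order on average at the transition state, and this is an early transition state.

Last come the energies, and first their convention: the level is ωB97X-D/def2-TZVP//B3LYP-D3(BJ)/def2-SVP in the gas phase, the energies are given in free energy (harmonic, 1 M) and a barrier is counted from the separated molecules, unless something else is named. How high is the climb? The step has to pass a barrier that comes to 28.7 kcal/mol in free energy (harmonic, 1 M) above the separated molecules at ωB97X-D/def2-TZVP//B3LYP-D3(BJ)/def2-SVP in the gas phase. Where does it end? The calculation closes the step with a -18.3 kcal/mol reaction energy in free energy (harmonic, 1 M) between the separate, relaxed molecules of the two sides at ωB97X-D/def2-TZVP//B3LYP-D3(BJ)/def2-SVP in the gas phase.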